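The bonds to make and break can be read from `C[N:2]=[C:7]=NCC#N.[O:5]=[CH:9][OH:6]>>C[NH:2]/[C:7](=N/CC#N)[O:5][CH:9]=[O:6]`: N2-H6 and C7-O5 form, and O6-H6 breaks. As drawn, from left to right, this step is an addition of a carboxylic acid to a carbodiimide over a ring of six, giving the O-acylisourea.

On the left stand two molecules. One is the carbodiimide `C[N:2]=[C:7]=NCC#N`, and C7 is its central carbon, doubly bonded to N2. A methyl group sits on N2, and a cyanomethyl group, a methylene carrying a cyano group, sits on the other nitrogen of the carbodiimide. The other molecule is formic acid, `[O:5]=[CH:9][OH:6]`, in which O5 is the carbonyl oxygen, O6 is the hydroxyl oxygen and H6 is the hydrogen on O6. C9 carries one hydrogen of its own, and the acid has no carbon group at that position.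

On the right stands a single molecule, `C[NH:2]/[C:7](=N/CC#N)[O:5][CH:9]=[O:6]`. The former H6 now sits on N2 through the new N2-H6 bond, and O6 has lost it. O5, the carbonyl oxygen of the acid, is tied to C7 through the new C7-O5 bond. N2-C7 drops to a single bond. O5-C9 drops to a single bond as well, and C9-O6 rises to a double bond, which places the carbonyl of the product at O6.

A single level serves throughout, B3LYP-D3(BJ)/def2-SVP in the gas phase, for geometries and harmonic frequencies too; both reaction energies are differences between the separate, relaxed molecules of the two sides, product side less reactant side; the class is one in which two molecules become one. This step has an electronic reaction energy of -22.9 kcal/mol; with zero-point energy it stands at -19.9 kcal/mol: a correction of +3.0 kcal/mol. Zero-point energy is what vibrations hold even at absolute zero, and the correction is its change from the reactant side to the product side; one molecule made from two has more vibrations than the two had together. Over 30,156 computed steps of every class in which two molecules become one (up to 28 non-hydrogen atoms), the median correction is +4.5 kcal/mol, four in five from +3.4 kcal/mol to +5.6 kcal/mol; where no class is known, the rule by the count of molecules serves: add 4.5 kcal/mol to the electronic reaction energy and keep a margin of 1.1 kcal/mol. That count is mostly of cycloadditions, though, and a whole class of any kind can lie outside its margin. Taken by itself, this class has 71 counted steps with a median correction of +2.7 kcal/mol, and +2.5 kcal/mol to +3.0 kcal/mol holds four in five; this step's own correction lies at the upper end of that range. Knowing the class sharpens the estimate: add 2.7 kcal/mol to the electronic reaction energy of a further step to reach the one with zero-point energy, margin 0.3 kcal/mol (how far that range reaches from its median: at least four in five of the counted steps stay within that margin); both margins are on the correction between the two kinds of energy, neither on the level's own error. This step by the count of molecules: -18.4 kcal/mol, against -19.9 kcal/mol from the calculation, a gap of 1.5 kcal/mol, outside the count's margin of 1.1 kcal/mol. The class's rule on this step: -22.9 kcal/mol plus 2.7 kcal/mol gives -20.2 kcal/mol, which lies 0.3 kcal/mol from the computed -19.9 kcal/mol, inside the class's margin of 0.3 kcal/mol; here the class's rule comes nearer.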